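In the reaction as drawn, `C[C:8]#[C:5]C.C[S:2][OH:3]>>C/[CH:8]=[C:5](\C)[S@@:2](C)=[O:3]`, each alkyne carbon, C5 and C8, bears one methyl group, and the sulfur S2 bears a methyl group and the hydroxyl oxygen O3.

The step drawn here, read from left to right, is a syn addition of a sulfenic acid to an alkyne over five centres, giving the vinyl sulfoxide.

On the left stand two molecules: the alkyne `C[C:8]#[C:5]C`, with C5 and C8 joined by a triple bond, and the sulfenic acid `C[S:2][OH:3]`, in which O3 holds the hydrogen H3. On the right stands one molecule, the sulfoxide. Two bonds are new there: C8-H3 forms and C5-S2 forms. One is gone: O3-H3 breaks, as H3 passes from O3 to C8. C8-C5, drawn triple in the alkyne, is drawn double in the product, and the sulfur-oxygen bond, drawn single in the acid, is also drawn double there. C8 carries its methyl group and the former H3; C5 carries its methyl group and S2. The two methyl groups stand cis across the double bond, and S2 is drawn as a stereocentre.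

Each reaction energy is taken between the separate, relaxed molecules of the two sides; the two levels differ in how the energy is computed, not in the structures: the geometries are those of B3LYP-D3(BJ)/def2-SVP; the comparison is of electronic energies in the gas phase. The reaction energy of this step is -15.4 kcal/mol at B3LYP/def2-SVP, -22.5 kcal/mol at B3LYP-D3(BJ)/def2-SVP: the reaction energy shifts by -7.1 kcal/mol. In this class, with 289 steps counted, the median shift is -7.2 kcal/mol, with eight of ten between -9.7 kcal/mol and -5.6 kcal/mol; this step, one of those counted, lies inside that span. For a further step of this class, take 7.2 kcal/mol off its reaction energy at B3LYP/def2-SVP to estimate the one at B3LYP-D3(BJ)/def2-SVP, allowing 2.5 kcal/mol, that span's farthest reach from its median; that margin is on the change of level alone. For this step the rule yields -15.4 kcal/mol less 7.2 kcal/mol, that is -22.6 kcal/mol; the value computed at B3LYP-D3(BJ)/def2-SVP is -22.5 kcal/mol, a gap of 0.1 kcal/mol, inside the margin.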